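`C[CH:4]1C[C:8]1(C)[CH3:5].N[N:9]=[O:6]`

C4 is a carbon of a three-membered ring and carries one methyl group and one hydrogen. C8, its partner in the ring bond that matters here, carries two methyl groups, and one of those methyl carbons is C5, which holds H5. The third ring atom is an unlabelled methylene carbon bridging C4 and C8. In the other molecule, N9 carries an amino group and is double-bonded to O6.

The reaction as drawn: `C[CH:4]1C[C:8]1(C)[CH3:5].N[N:9]=[O:6]>>C[CH:4](C[C:8](C)=[CH2:5])[N:9](N)[OH:6]`.

Reading the two sides against each other, two bonds form, C4-N9 and H5-O6, and two break, C8-C4 and C5-H5. C8-C5 rises to a double bond and N9-O6 drops to a single bond. The methylene carbon still links C4 and C8 in the drawn product, so the ring has opened into a chain. C4, N9, O6, H5, C5 and C8 make up a ring of six atoms at the transition state.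

The forecaster pictured C8-C4 playing the part of the double bond in an ene reaction. It expected C8-C4 to change first because C8 with its two methyl groups should take up positive character. The hydrogen transfer from C5 to O6 would lag until C8 had acquired cationic character and its methyl hydrogens had become acidic. The forecaster concluded that the path would run in two stages: ring opening with attack at C4, then the hydrogen shift. It judged that the transition state would lie near the middle of the path. The forecaster reasoned that the barrier would have to pay for breaking a carbon-carbon single bond and distorting the small ring.

Conventions for my later self: the bond orders are of Wiberg's kind, in the IAO basis. Also, barriers are counted from the complex of the two partners; unless something else is named they are given in electronic energy, in the gas phase, at B3LYP-D3(BJ)/def2-SVP.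

The atom to watch on the climb is C4, between C8 and N9: 49% into the stretch of the path in which the bonds change, the electronic energy at B3LYP-D3(BJ)/def2-SVP in the gas phase stands at 58.6 kcal/mol above the complex of the two partners; C4-N9 is 2.07 Å long (bond order 0.40), H5-O6 is 1.63 Å long (0.15), C8-C4 is 2.21 Å long (0.37), C5-H5 is 1.15 Å long (0.76).

Where does the transition state lie? The transition state comes at 57% of the stretch of the path in which the bonds change. The blind forecast that the transition state would be central holds: judged by how far the bond changes have come at the transition state, 44% on average (under 40% early, over 60% late), the transition state is central; the per cent of the stretch says where it lies on the way, which is another measure. C8-C4 is further along than C5-H5 at the transition state, and C4-N9 is further along than H5-O6 at the transition state.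

How high is that saddle point? The calculation gives a barrier of 72.2 kcal/mol in electronic energy above the complex of the two partners at ωB97M-V/def2-TZVP//B3LYP-D3(BJ)/def2-SVP in the gas phase. Beside it stands a barrier of 59.7 kcal/mol in electronic energy above the complex of the two partners at B3LYP-D3(BJ)/def2-SVP in the gas phase. The blind forecast of 38.0 kcal/mol for the barrier in electronic energy above the complex of the two partners at B3LYP-D3(BJ)/def2-SVP in the gas phase came out 21.7 kcal/mol too low.

Do the bonds change together or one after the other? The blind forecast that the path would run in two stages does not hold: along the path the bonds change in one stage. For the two bonds that break, the forecast that C8-C4 would change before C5-H5 along the path holds: along the path C8-C4 changes before C5-H5. In numbers, C8-C4 is half changed at 41% of the stretch of the path in which the bonds change, and C5-H5 is half changed at 68% of that stretch. Along the path C8-C4 changes before H5-O6.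

Now H5, between C5 and O6: 75% into the stretch of the path in which the bonds change, the electronic energy at B3LYP-D3(BJ)/def2-SVP in the gas phase stands at 44.9 kcal/mol above the complex of the two partners; C4-N9 is 1.81 Å long (bond order 0.80), H5-O6 is 1.07 Å long (0.66), C8-C4 is 2.34 Å long (0.06), C5-H5 is 1.57 Å long (0.21). At 75% of that stretch the path is not yet at its end: the energy there lies 43.3 kcal/mol above the minimum at the product end of the path. The two ends differ by a reaction energy in electronic energy between the minima at the two ends of the path at B3LYP-D3(BJ)/def2-SVP in the gas phase that comes to 1.6 kcal/mol.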